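Start with what the drawings show. Both reactions use the same anhydride, `[CH2:7]=[C:1]1CC(=O)OC1=O`, a ring of five atoms in which C1 carries the exocyclic methylene carbon C7. C1 is bonded to one carbonyl carbon and to the ring methylene, while C7 carries only hydrogens. The diene is `[CH2:4]=[CH:6][C:2](=[CH2:8])F` in the fluoro member and `[CH2:4]=[CH:6][C:2](=[CH2:8])C` in the methyl member, and the two reactions differ in that one group. The group stands on C2, an inner carbon of the diene. C2 takes no new bond to the anhydride, but it is joined directly to C8, one methylene end of the diene. C4, the other methylene end, lies beyond C6. Two bonds form, C4-C1 and C8-C7, and these close a new six-membered ring.

The forecaster pictured the anhydride as a strong acceptor. It reasoned that the barrier would depend mainly on the electron supply of the diene. It expected the methyl group on C2 to raise the occupied level of the diene. Fluorine on C2 was thought to give through its lone pair and to withdraw through the sigma framework. The forecaster judged the net effect of fluorine on that level to be small or slightly unfavourable next to methyl. The forecaster expected the methyl member to have the lower barrier and guessed a size for the gap.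

Barriers are counted from the separated molecules; unless something else is named they are given in electronic energy, in the gas phase, at ωB97M-V/def2-TZVP//B3LYP-D3(BJ)/def2-SVP. The blind forecast that the methyl member would have the lower barrier holds: the barrier in electronic energy above the separated molecules at ωB97M-V/def2-TZVP//B3LYP-D3(BJ)/def2-SVP in the gas phase for the methyl member, 15.7 kcal/mol, is lower than that for the fluoro member, 17.4 kcal/mol. On the size of the difference, the blind forecast of 2.0 kcal/mol for the gap by which the methyl member would lie below the other, both barriers taken in electronic energy above the separated molecules at ωB97M-V/def2-TZVP//B3LYP-D3(BJ)/def2-SVP in the gas phase, came out 0.3 kcal/mol too large, which counts as a hit. With fluorine on C2, the barrier in electronic energy above the separated molecules at ωB97M-V/def2-TZVP//B3LYP-D3(BJ)/def2-SVP in the gas phase of the fluoro member lies 1.7 kcal/mol above that of the methyl member. For the level used on the geometries, the barrier in electronic energy above the separated molecules at B3LYP-D3(BJ)/def2-SVP in the gas phase for the methyl member, 8.1 kcal/mol, is lower than that for the fluoro member, 10.2 kcal/mol.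

Now the transition states, where the reacting atoms form a ring of six atoms on an endo path in both members. By bond order is meant the Wiberg bond order in the IAO basis, by charge the IAO charge, at B3LYP-D3(BJ)/def2-SVP. The transition state is early in both members.

Then the two new bonds. The group stands beside C8, at the C8-C7 end of the forming ring, and C4-C1 lies at the other end of the diene. C8-C7 is further along than C4-C1 at the transition state of the methyl member. In the other reaction, at the transition state of the fluoro member, C4-C1 is less advanced than C8-C7. Across the pair, the two members are about the same in the share of its change in bond order that C4-C1 has made, the share of its change in bond order that C8-C7 has made, the charge on C4, the charge on C1 and the charge on C7, all at the transition state.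

The step ends in a spiro product, `O=C1C[C@@:1]2([CH2:4][CH:6]=[C:2](F)[CH2:8][CH2:7]2)C(=O)O1` for the fluoro member and `C[C:2]1=[CH:6][CH2:4][C@:1]2([CH2:7][CH2:8]1)CC(=O)OC2=O` for the methyl member, with C1 shared by the new six-membered ring and the anhydride ring. The reaction energy in electronic energy between the separate, relaxed molecules of the two sides at ωB97M-V/def2-TZVP//B3LYP-D3(BJ)/def2-SVP in the gas phase for the methyl member, -48.5 kcal/mol, and that for the fluoro member, -47.7 kcal/mol, are about the same.

One reacting atom remains, the carbon joined to the group's own carbon. The charge on C8 at the transition state of the fluoro member, -0.29 e, is more negative than that at the transition state of the methyl member, -0.25 e. Does the charge on C8 go along with the barrier in this pair?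

In this pair the lower barrier in electronic energy above the separated molecules at ωB97M-V/def2-TZVP//B3LYP-D3(BJ)/def2-SVP in the gas phase goes with the less negative charge on C8 at the transition state.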